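Which bonds have to be made and broken, by their atom labels, in `Cc1c[nH][n:6][cH:5]1>>Cc1[cH+][nH][nH:6][c-:5]1`?

The class of this step gathers steps that start from one molecule, drawn from two public data sets and recomputed at one level, in each of which, as here, a hydrogen-nitrogen bond forms and a carbon-hydrogen bond breaks. The class takes in which changing bonds share an atom and leaves out all else in a structure; in size the members go up to 9 non-hydrogen atoms.

What is the starting molecule? It is a pyrazole bearing a methyl group: a five-membered ring of three carbons and two adjacent nitrogens. One nitrogen carries a hydrogen. The other, N6, carries none. C5 carries H5 and is bonded to N6 on one side and to the ring carbon with the methyl group on the other.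

Which atoms take part in the change? The bond to be made is N6-H5 and the bond to be broken is C5-H5. H5 is the atom that these two bonds share, and its two partners, C5 and N6, are direct neighbours in the ring. Beyond H5, N6 has as its other neighbour the nitrogen that carries a hydrogen.

What is new in the product? N6-H5 forms and C5-H5 breaks, which gives a ring with a hydrogen on each nitrogen. C5 now bears no hydrogen and a formal negative charge. The one ring carbon with a hydrogen bears a formal positive charge, and the molecule as drawn has no net charge.

B3LYP-D3(BJ)/def2-SVP, gas phase, for energies, geometries and harmonic frequencies alike; in this class one molecule passes through the saddle point, and both barriers count from the minimum at the reactant end of the path. The zero-point energy is the vibrational energy left at absolute zero; the saddle point's share less the starting point's is added to the electronic barrier. -4.1 kcal/mol: that is the correction of this step, whose barrier is 82.0 kcal/mol in electronic energy and 77.9 kcal/mol with zero-point energy. Over 197 counted steps of the class: a median correction of -3.7 kcal/mol, -4.3 kcal/mol to -3.2 kcal/mol for four in five; this step's correction lies inside that range. With only the electronic barrier of a further step in hand: take off 3.7 kcal/mol, keep 0.6 kcal/mol as margin; at least four of five counted steps lay inside. Checked on this step itself: 78.3 kcal/mol from the rule, 77.9 kcal/mol from the calculation, a distance of 0.4 kcal/mol, inside the margin.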